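`c1ccc(O[C:9]([CH:2]=[C:7]=[O:1])=[O:3])cc1.[CH2:6]=[O:4]>>c1ccc(O[C:9]2=[CH:2][C:7](=[O:1])[O:4][CH2:6][O:3]2)cc1`

`c1ccc(O[C:9]([CH:2]=[C:7]=[O:1])=[O:3])cc1.COC(=O)[CH:6]=[O:4]>>COC(=O)[C@H:6]1[O:3][C:9](Oc2ccccc2)=[CH:2][C:7](=[O:1])[O:4]1`

One class holds both reactions shown: taken from left to right as drawn, either one is a [4+2] cycloaddition of an alpha-oxoketene with a carbonyl compound to a 1,3-dioxin-4-one.

A single group separates the two reactions: one of the two hydrogens on C6 of the hydrogen member is replaced by a methoxycarbonyl group in the methoxycarbonyl member. The left-hand side of each member holds two molecules. One of them, common to both members, is the alpha-oxoketene: C7 carries O1 and C2, each by a double bond, and C2 is joined by a single bond to C9, which carries O3 by a double bond and a phenoxy group by a single bond. The other is the carbonyl compound with its double bond C6-O4: formaldehyde in the hydrogen member, an aldehyde in the methoxycarbonyl member. The right-hand side of each member is one molecule with a six-membered ring. That ring runs from O3 through C6, O4, C7 and C2 to C9 and back to O3. Two bonds are new on that side: O3-C6 forms, and C7-O4 forms. The double bonds O3-C9, C2-C7 and C6-O4 of the left-hand side are gone: each drops to a single bond. C9-C2 rises to a double bond. The methoxycarbonyl group sits directly on C6, an atom whose bonds change: on the left-hand side on the carbonyl carbon of C6-O4, on the right-hand side on the ring carbon between O3 and O4.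

Gas phase and electronic energy are common to the four reaction energies; one definition serves both members: right-hand side less left-hand side, taken between the separate, relaxed molecules of the two sides; the structures of reactants and products were optimised once, at B3LYP-D3(BJ)/def2-SVP, and both levels use them; reaction energies are ranked with their signs, the more negative being the lower, and not ranked at 1.0 kcal/mol or less apart.

At M06-2X/def2-TZVP, -27.2 kcal/mol is computed as the reaction energy of the hydrogen member, -23.8 kcal/mol as that of the methoxycarbonyl member; the hydrogen member's reaction energy is the lower of the two, by 3.4 kcal/mol.

The reaction energies at ωB97M-V/def2-TZVP are -24.9 kcal/mol (the hydrogen member) and -22.3 kcal/mol (the methoxycarbonyl member), so that the hydrogen member lies 2.6 kcal/mol lower.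

Subtracting the hydrogen member's reaction energy from the methoxycarbonyl member's gives the energy of a formal exchange: the methoxycarbonyl member's reaction forwards, the hydrogen member's backwards.

The shifts from M06-2X/def2-TZVP to ωB97M-V/def2-TZVP are +2.3 kcal/mol (the hydrogen member) and +1.5 kcal/mol (the methoxycarbonyl member): the difference goes from +3.4 kcal/mol to +2.6 kcal/mol, a change of 0.8 kcal/mol.

From 470 reactions of this class 828 pairs were formed and counted: 0.3 kcal/mol is the median size of a difference's change, 1.9 kcal/mol that of a reaction energy's shift; in eight pairs out of ten the change is 0.5 kcal/mol or less; ranking is possible at M06-2X/def2-TZVP for 571 pairs: at ωB97M-V/def2-TZVP the ranking comes out the same in 531, opposite in none, too close to call in 40; this pair was itself counted for the class.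

Given a further pair from this class, the difference at M06-2X/def2-TZVP is kept as the estimate at ωB97M-V/def2-TZVP, with 0.5 kcal/mol either way covering eight cases out of ten; of the 571 ranked pairs the ranking survives in 531; for a single reaction energy the median shift is 1.9 kcal/mol: at least twice a difference's 0.3 kcal/mol; agreement between the two settings is counted; the accuracy of either level is a separate matter.

Held against that rule, this pair's difference changes by 0.8 kcal/mol, outside the rule's 0.5 kcal/mol; and the hydrogen member keeps the lower reaction energy from M06-2X/def2-TZVP to ωB97M-V/def2-TZVP.

How often such an estimate holds was counted on some computed cases of the class; for further cases it may hold less often.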